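In `CO[c:3]1c(-c2cc(Nc3ccc(C)c(NS(C)(=O)=O)c3)ncn2)cc[cH:4][cH:8]1.[CH3:5]>>CO[C:3]1C(c2cc(Nc3ccc(C)c(NS(C)(=O)=O)c3)ncn2)=CC=[CH:4][C@H:8]1[CH3:5]` one bond has to form, C8-C5, and no bond is drawn as breaking. The methyl radical brings C5; the substrate brings C8, a ring carbon that carries a hydrogen. This is an addition of a small carbon radical to a carbon of a six-membered aromatic ring. OrbMol v2, a neural network potential, gave the structures and energies.

What sits around C8? Its ring neighbours are C3 and C4. C3 bears the methoxy group, and the next ring carbon past C3 bears the pyrimidine ring. C4 carries a hydrogen.

What does the new bond do to the ring? In the product C8 has four single bonds, to C3, C4, C5 and a hydrogen, so C3-C8 and C8-C4 each drop to a single bond. The unpaired electron is drawn on C3, the carbon with the methoxy group, and the other ring carbons share two double bonds.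

How long are these bonds in the two drawn structures? The reactant has a C3-C8 distance of 1.39 Å at the reactant end of the path and a C8-C4 distance of 1.39 Å. The product shows a C8-C5 distance of 1.55 Å at the product end of the path, a C3-C8 distance of 1.50 Å and a C8-C4 distance of 1.50 Å.

Between these two pictures stands the transition state. How long is the forming bond there, and how long are the two ring bonds? The computed structure has a C8-C5 distance of 2.18 Å at the transition state, with a C3-C8 distance of 1.42 Å and a C8-C4 distance of 1.41 Å.

Energies come next: the measure is electronic energy in the gas phase, the zero the separated molecules, save where noted.

How high is the barrier to this addition? The calculation gives an 8.5 kcal/mol barrier. Only one starting conformer was followed. A fit to DFT on like steps has the separated reactants raised by four tenths of a kcal/mol.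

And where does the step come out? The calculation puts it at a -15.3 kcal/mol reaction energy, between the separate, relaxed molecules of the two sides. The potential imitates ωB97M-V/def2-TZVPD.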